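Bonds to make and break in `N#CC[C:1](CC#N)=[S+:3][O-:2].CC(=O)[C:6]#[CH:9]>>CC(=O)[C:6]1=[CH:9][O:2][S:3][C:1]1(CC#N)CC#N`: C1-C6 and O2-C9 form, C1-S3 drops to a single bond, and C6-C9 drops to a double bond. S3-O2 is drawn single on both sides of the arrow. Two bonds form and none breaks outright.

Start with the left-hand molecule, `N#CC[C:1](CC#N)=[S+:3][O-:2]`. C1 carries two cyanomethyl groups and is double-bonded to S3. S3 bears a formal plus charge, and O2, attached to S3, bears a formal minus charge. So the chain C1, S3, O2 is a three-atom unit with carbon at one end and oxygen at the other. The other molecule, `[CH:9]#[C:6]C(C)=O`, is a terminal alkyne: C9 carries one hydrogen and C6 carries the acetyl group.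

Which end goes where? As drawn, C1 takes C6 and O2 takes C9. The two alkyne carbons therefore bridge the two ends of the three-atom unit, and S3 stays in the middle, bonded to C1 and O2 and to neither alkyne carbon.

Now walk round the product, `CC(=O)[C:6]1=[CH:9][O:2][S:3][C:1]1(CC#N)CC#N`: C1, S3, O2, C9, C6 and back to C1, a ring of five atoms. C1 is now a saturated carbon with four single bonds: to S3, to C6 and to the two cyanomethyl groups. C6 and C9 are the ring's double bond, with the acetyl group still on C6 and the hydrogen still on C9. The formal charges on S3 and O2 are gone in the product as drawn. The cyano groups and the acetyl carbonyl are drawn the same on both sides, and none of their bonds is among those that change.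

All of this belongs to a single step, with one saddle point on the way from the complex of the two partners to the product. At that saddle point the reacting atoms form a ring of five atoms: C1, S3, O2, C9 and C6.

No structure was relaxed in a solvent: each number there rests on single points at the gas-phase geometries and is set against the gas phase; energies are electronic, at B3LYP-D3(BJ)/def2-SVP, the barrier counted from the complex of the two partners; 0.5 kcal/mol or less counts as about the same. For this step the calculation gives a barrier of 16.5 kcal/mol in the gas phase. Acetonitrile raises the barrier by 0.3 kcal/mol in the conductor-like model and raises it by 0.1 kcal/mol in SMD: both count as about the same as in the gas phase. Toluene raises the barrier by 0.2 kcal/mol in the conductor-like model and raises it by 0.1 kcal/mol in SMD: both count as about the same as in the gas phase. In the conductor-like model the barrier comes out about the same in acetonitrile and in toluene: 0.1 kcal/mol apart. The charges are IAO charges. The labelled atoms are C1, S3 and O2 of the three-atom unit and C6 and C9 of the alkyne; at them C1-C6 and O2-C9 form, C1-S3 drops to a single bond, C6-C9 drops to a double bond, and S3-O2 is drawn single on both sides. The labelled atoms bear 0.46 e less charge, whatever its sign, at the transition state than at the reactant end of the path. Take 100 steps computed alike whose labelled atoms bear over 0.10 e less charge, signs aside, at the transition state: acetonitrile in the conductor-like model lowers the barrier in 31 of them, leaves it about the same in 36 and raises it in 33; this step is among the 36 with about the same barrier; in SMD acetonitrile leaves this step's barrier about the same. The def2-SVP basis is too small for the bonds of oxidised sulfur. On the same geometries the more reliable ωB97M-V/def2-TZVP gives this step a gas-phase barrier of 24.5 kcal/mol.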